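Student: When `C=[C:3]([CH3:4])[NH:1][NH:8]N` loses methane, where along the way do the bonds really change, and how high is the hill?

Tutor: Start with the ring of five atoms in which everything happens: C4, C3, N1, N8 and H8. Here is the reaction with its labels: `C=[C:3]([NH:1][NH:8]N)[CH3:4]>>[CH4:4].C=[C-:3]/[NH+:1]=[N:8]/N`. In the reactant, the methyl carbon C4 is bonded to C3, C3 to N1, N1 to N8, and N8 carries H8. The only gap in that ring lies between H8 and C4. Read the two sides of the arrow and the list of changes writes itself. C4-H8 forms, and that gives the methane `[CH4:4]`. C4-C3 breaks, which frees the methyl group from the chain. N8-H8 breaks, which hands over the hydrogen. What stays is `C=[C-:3]/[NH+:1]=[N:8]/N`, drawn with a negative formal charge on C3, a positive one on N1, and N1-N8 as a double bond.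

That leaves open questions. Where on the path does the transition state lie? How do the hydrogen's old bond and its new bond stand at that place? How high is the barrier? Does the path have one stage or several?

Two conventions, then we walk. On the words for bonding: by bond order is meant the Wiberg bond order in the IAO basis, by charge the IAO charge. On energies: unless something else is named, an energy here is an electronic energy at B3LYP-D3(BJ)/def2-SVP in the gas phase, and a barrier is counted from the minimum at the reactant end of the path.

Now keep your eye on three things: the distance from the methyl carbon to the chain, the distance from H8 to its nitrogen, and the gap that H8 has to cross. In the calculation, at 25% of the stretch of the path in which the bonds change the electronic energy at B3LYP-D3(BJ)/def2-SVP in the gas phase is 60.9 kcal/mol above the minimum at the reactant end of the path, with C4-H8 at 1.83 Å (bond order 0.07), C4-C3 at 2.04 Å (0.79), N8-H8 at 1.02 Å (0.83).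

Next, look for the top of the hill. On its place, the transition state comes at 56% of the stretch of the path in which the bonds change. By another yardstick, judged by how far the bond changes have come, the transition state is central. For the hydrogen in flight between its two partners, at the transition state, N8-H8 and C4-H8 are about equally far along. You can also ask of each bond where its own midpoint falls. For the methyl carbon and the chain, C4-C3 reaches half of its change at 49% of the stretch of the path in which the bonds change. For the new bond of the methane, C4-H8 reaches half of its change at 55% of that stretch, and for the nitrogen's bond to hydrogen, N8-H8 reaches half of its change at 55% of that stretch.

Beyond the top, look at the same three distances again and ask what the methyl group now holds on to. The computed path shows that at 76% of the stretch of the path in which the bonds change the electronic energy at B3LYP-D3(BJ)/def2-SVP in the gas phase is 78.6 kcal/mol above the minimum at the reactant end of the path, with C4-H8 at 1.13 Å (bond order 0.82), C4-C3 at 2.45 Å (0.10), N8-H8 at 1.65 Å (0.14).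

On the number of stages, the path runs in one stage.

Now your second question, the height. The path's own top corresponds to a barrier in electronic energy above the minimum at the reactant end of the path at B3LYP-D3(BJ)/def2-SVP in the gas phase that comes to 87.6 kcal/mol. On the same geometries, the second method yields a barrier in electronic energy above the minimum at the reactant end of the path at ωB97M-V/def2-TZVP//B3LYP-D3(BJ)/def2-SVP in the gas phase that comes to 94.0 kcal/mol.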